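Bonds to account for in `CC(C)/[CH:3]=[S+:2]/[O-:9].C[C:1](C)=[CH:6]C=O>>CC(C)[C@@H:3]1[S:2][O:9][C@@H:6](C=O)[C:1]1(C)C`: C3-C1 and O9-C6 are the two that form, C3-S2 drops to a single bond, and C1-C6 drops to a single bond. As drawn, from left to right, this step is a 1,3-dipolar cycloaddition of a sulfine (a thiocarbonyl oxide) to an alkene.

Nothing breaks outright as drawn: every pair of atoms joined in the reactants stays joined in the product. The sulfine `CC(C)/[CH:3]=[S+:2]/[O-:9]` has a carbon end, C3, that carries one hydrogen and an isopropyl group and is double-bonded to S2. S2 carries the formal positive charge. O9, attached to S2 by a single bond, carries the formal negative charge. As drawn, the isopropyl group and O9 stand on opposite sides of the carbon-sulfur double bond.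

The alkene `C[C:1](C)=[CH:6]C=O` has two different ends: C1 carries two methyl groups and no hydrogen, while C6 carries one hydrogen and a formyl group. The pairing as drawn joins the carbon end of the sulfine to the dimethyl-bearing carbon and its oxygen end to the formyl-bearing carbon. S2 forms no new bond to the alkene. At the transition state the reacting atoms C3, S2, O9, C6 and C1 form a ring of five atoms, and the shape is exo, with the formyl group s-cis to the reacting C1-C6 double bond.

The product has no formal charges, and what is new in it is a saturated ring of sulfur, oxygen and three carbons, closed by C3-C1 and O9-C6. C1 is now a quaternary carbon bearing its two methyl groups. C3 keeps the isopropyl group, C6 keeps the intact formyl group, and both are stereocentres with drawn configurations.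

Electronic energies in the gas phase, barriers from the separated molecules; both levels on geometries from B3LYP-D3(BJ)/def2-SVP. This step's barrier reads 23.0 kcal/mol at B3LYP/def2-SVP and 10.7 kcal/mol at B3LYP-D3(BJ)/def2-SVP, a move by -12.3 kcal/mol. Among the 423 steps of its class computed alike the median move is -10.3 kcal/mol; between -12.4 kcal/mol and -8.1 kcal/mol lie eight of ten: this step lies inside that span. What to allow for on a next step of this class computed alike: 2.2 kcal/mol around the barrier at B3LYP/def2-SVP with the class's median added, as in eight of ten or more of these steps. For this step too the sum came within the allowance: 12.7 kcal/mol, 2.0 kcal/mol from its barrier at B3LYP-D3(BJ)/def2-SVP. The def2-SVP basis is too small for the bonds of oxidised sulfur. B3LYP-D3(BJ)/def2-SVP puts this step's barrier too low: on the same geometries ωB97M-V/def2-TZVP gives 22.5 kcal/mol.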